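`COc1ccccc1[C:2]1=[C:5](C#N)[C@H:9]2O[C@@H:3]1[CH:6]=[CH:7]2`

How does this oxygen-bridged bicycle come apart, and how high is the barrier?

Let us begin with the groups. C2 carries an aryl ring with a methoxy group ortho to the point of attachment, and C5 carries the cyano group. A double bond joins C2 and C5. Each of these two carbons has a ring-junction carbon as its neighbour: C2 is bonded to C3, and C5 is bonded to C9. C3 and C9 each hold one hydrogen, and a single oxygen atom bridges them. The remaining two ring carbons, C6 on C3 and C7 on C9, share a second double bond, and each holds one hydrogen. Counting around the carbons gives a six-membered ring, and the oxygen bridge divides it into two five-membered rings that share that oxygen.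

The change to look at is `COc1ccccc1[C:2]1=[C:5](C#N)[C@H:9]2O[C@@H:3]1[CH:6]=[CH:7]2>>COc1ccccc1[C:2]#[C:5]C#N.o1[cH:9][cH:7][cH:6][cH:3]1`.

Now take it bond by bond. C9-C5 breaks, and C3-C2 breaks. Those are the only two bonds lost, and no new bond forms between atoms that were apart. C2 and C5 leave as one fragment, `COc1ccccc1[C:2]#[C:5]C#N`, and C2-C5 rises to a triple bond, so this fragment is an alkyne with the aryl ring at C2 and the cyano group at C5. The other fragment keeps the oxygen bridge and the four carbons C3, C6, C7 and C9: this is furan, `[cH:6]1[cH:7][cH:9]o[cH:3]1`. In it, C9-C7 and C6-C3 rise to double bonds, and C7-C6 drops to a single bond. Read from right to left, the drawing is a cycloaddition of the alkyne to furan, so the step at hand is its reverse.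

How high, then, is the saddle point between the bicycle and these two fragments?

Energies are electronic, at B3LYP-D3(BJ)/def2-SVP; the barrier is counted from the minimum at the reactant end of the path; each number in a solvent rests on single points at the gas-phase geometries and is set against the gas phase; 0.5 kcal/mol or less counts as about the same.

For this cleavage, the calculation finds a barrier of 33.4 kcal/mol in the gas phase.

In the conductor-like model acetonitrile lowers the barrier by 0.5 kcal/mol and toluene lowers it by 0.2 kcal/mol: both count as about the same as in the gas phase.

In SMD acetonitrile leaves the barrier unchanged to the tenth of a kcal/mol and toluene raises it by 0.2 kcal/mol: both count as about the same as in the gas phase.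

The conductor-like model and SMD lie within 0.5 kcal/mol of each other in the barrier, for each solvent.

By charge is meant the IAO charge.

The labelled atoms are C2 and C5 of the substituted double bond, the ring-junction carbons C3 and C9, and the ring carbons C6 and C7, and at them C9-C5 and C3-C2 break, C2-C5 rises to a triple bond, C9-C7 and C6-C3 rise to double bonds, and C7-C6 drops to a single bond.

The labelled atoms bear about as much charge, whatever its sign, at the transition state as at the reactant end of the path.

Take 100 steps computed alike whose labelled atoms bear about as much charge, signs aside, at the transition state: acetonitrile in the conductor-like model lowers the barrier in 46 of them, leaves it about the same in 36 and raises it in 18; this step is among the 36 with about the same barrier; in SMD acetonitrile leaves this step's barrier about the same. On the same geometries the more reliable ωB97M-V/def2-TZVP gives this step a gas-phase barrier of 40.5 kcal/mol.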